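`CN(C)[C:7]([O:3][CH2:5][C:1](c1ccccn1)=[CH2:6])=[S:9]`

S9-C6 has to be made and O3-C5 has to be broken, and the reaction as drawn is `CN(C)[C:7]([O:3][CH2:5][C:1](c1ccccn1)=[CH2:6])=[S:9]>>CN(C)[C:7](=[O:3])[S:9][CH2:6][C:1](c1ccccn1)=[CH2:5]`. The step drawn here, read from left to right, is a concerted [3,3] rearrangement of an O-allylic thiono compound to the S-allylic thiolo compound. In the reactant `[CH2:6]=[C:1]([CH2:5][O:3][C:7](=[S:9])N(C)C)c1ccccn1`, C7 is the carbon of a thiocarbonyl group: it carries a double bond to the sulfur S9, a single bond to the oxygen O3 and a dimethylamino group through its nitrogen. O3 is bonded to the methylene carbon C5, which is joined to C1. C1 is an alkene carbon: it bears a pyridine ring, attached through the ring carbon next to the nitrogen, and a double bond to the terminal methylene carbon C6. S9 and C6, the two atoms that have to meet, are the ends of the six-atom chain S9, C7, O3, C5, C1, C6. C1 is the middle carbon of the allylic unit C5, C1, C6, and C7 is the middle atom of the unit O3, C7, S9. In the product `[CH2:5]=[C:1]([CH2:6][S:9][C:7](=[O:3])N(C)C)c1ccccn1`, S9 is bonded to C6, and C7 bears O3 as a carbonyl oxygen. S9-C7 drops to a single bond and C7-O3 rises to a double bond; C1-C6 drops to a single bond and C5-C1 rises to a double bond, with C5 now the terminal methylene carbon. At the saddle point the calculation has the reacting atoms in a ring of six atoms, a chair. Electronic energies in the gas phase, barriers from the reactant at its lowest located minimum; both levels on geometries from B3LYP-D3(BJ)/def2-SVP. -1.5 kcal/mol: by so much this step's barrier moves from B3LYP-D3(BJ)/def2-SVP, 27.4 kcal/mol, to B3LYP-D3(BJ)/def2-TZVP, 25.9 kcal/mol. Eight of ten of the 201 steps of its class computed alike show a move between -2.1 kcal/mol and -0.8 kcal/mol, with a median of -1.4 kcal/mol: this step lies inside that span. Take the barrier at B3LYP-D3(BJ)/def2-SVP of a next step computed alike and add the median of its class; the barrier at B3LYP-D3(BJ)/def2-TZVP should lie within 0.7 kcal/mol of that: the sum lay that near in eight of ten or more of the steps counted. Left as it stands, this step's 27.4 kcal/mol at B3LYP-D3(BJ)/def2-SVP lies 1.5 kcal/mol from its barrier at B3LYP-D3(BJ)/def2-TZVP; the class's median added gives a sum of 26.0 kcal/mol, 0.1 kcal/mol away: within the allowance. This step is itself among the 201 steps counted.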